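`O=[C:4]1[CH2:3][C@@H:9](Br)[CH2:2]1`

What does a swap from bromo to isopropoxy on C9 do to the barrier for splitting this four-membered ring? I start with the two molecules, `O=[C:4]1[CH2:3][CH:9](Br)[CH2:2]1` and `CC(C)O[CH:9]1[CH2:3][C:4](=O)[CH2:2]1`. Both are ring ketones. C4 carries the carbonyl oxygen. C2 and C3 are the methylene carbons on either side of it. C9 stands across the ring from C4 and bears the group.

Now the reaction, written for the bromo member: `O=[C:4]1[CH2:3][C@@H:9](Br)[CH2:2]1>>O=[C:4]=[CH2:3].Br[CH:9]=[CH2:2]`. I read off the changes. C3-C9 breaks. C2-C4 breaks. C3-C4 rises to a double bond, and C9-C2 rises to a double bond. C3 and C4 leave as ketene, `C=C=O`. C9 and C2 leave as the alkene that keeps the group, `C=CBr` in one member and `C=COC(C)C` in the other.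

The change sits directly on a reacting atom. C9 loses a bond in this step. That settles my questions. How high is the barrier in each member? How long is each breaking bond at the transition state? Which of the two has come further? Where does the step end?

I fix the convention for energies: unless something else is named, an energy here is an electronic energy at ωB97M-V/def2-TZVP on geometries from B3LYP-D3(BJ)/def2-SVP in the gas phase, and a barrier is counted from the reactant at its lowest located minimum. Now the barrier itself. In the calculation, from the bromo member to the isopropoxy member the barrier in electronic energy above the reactant at its lowest located minimum at ωB97M-V/def2-TZVP//B3LYP-D3(BJ)/def2-SVP in the gas phase goes down by 16.8 kcal/mol, from 60.7 kcal/mol to 43.9 kcal/mol.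

On to the two transition states. The group stands on C9. The bond I take next is C3-C9, the one that touches that atom. C3-C9 at the transition state of the isopropoxy member, 2.67 Å, is longer than that bond at the transition state of the bromo member, 2.63 Å.

Then the other breaking bond, C2-C4. Neither of its atoms carries the group, though C2 is bonded to C9. The optimised structures have a C2-C4 distance of 1.71 Å at the transition state of the bromo member, against a C2-C4 distance of 1.68 Å at the transition state of the isopropoxy member.

Lengths alone do not tell me how far each bond has changed, and I turn to bond orders: bond orders are Wiberg bond orders in the IAO basis, at B3LYP-D3(BJ)/def2-SVP. Which bond has come further in each member? At the transition state of the bromo member, C3-C9 is further along than C2-C4. Likewise, at the transition state of the isopropoxy member, C2-C4 is less advanced than C3-C9.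

I want the overall progress next. The mean share of their change in bond order that the two breaking bonds have made at the transition state of the bromo member, 50%, and that at the transition state of the isopropoxy member, 51%, are about the same. The transition state is central in both members.

How evenly do the two bonds change? The synchronicity at the transition state of the bromo member, 0.64, is larger than that at the transition state of the isopropoxy member, 0.52.

Where does each step end? I compare the separated products with the ring. The reaction energy in electronic energy between the separate, relaxed molecules of the two sides at ωB97M-V/def2-TZVP//B3LYP-D3(BJ)/def2-SVP in the gas phase for the isopropoxy member, 23.5 kcal/mol, is lower than that for the bromo member, 27.3 kcal/mol.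

One more look at the barriers, this time from the method that produced the geometries. The barrier in electronic energy above the reactant at its lowest located minimum at B3LYP-D3(BJ)/def2-SVP in the gas phase for the isopropoxy member, 37.8 kcal/mol, is lower than that for the bromo member, 53.8 kcal/mol.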